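Two bonds have to be made in `CO[c:6]1c(=O)o[cH:2][cH:1][cH:3]1.FC(F)(F)[C:8]#[CH:7]>>CO[C@@:6]12C(=O)O[C@@H:2]([CH:1]=[CH:3]1)[C:8](C(F)(F)F)=[CH:7]2`, C6-C7 and C2-C8, and the drawing marks none as broken. The step drawn here, read from left to right, is a Diels-Alder reaction of a 2-pyrone with an alkyne. What are the two molecules? The pyrone `CO[c:6]1[cH:3][cH:1][cH:2]oc1=O` is a six-membered ring of five carbons and one oxygen: you walk it from that oxygen through C2, C1, C3 and C6 to the carbonyl carbon, which is bonded back to the oxygen. The alkyne `[CH:7]#[C:8]C(F)(F)F` has its triple bond between C7 and C8. What sits at the four reacting atoms? C6 carries the methoxy group and is bonded to the carbonyl carbon. C2 carries a hydrogen and the ring oxygen. On the alkyne, C7 carries a hydrogen and C8 carries the trifluoromethyl group. What happens to the bonds next to the new ones? In the pyrone, C6-C3 drops to a single bond, C1-C2 drops to a single bond, and C3-C1 rises to a double bond. The triple bond C7-C8 becomes a double bond. And what do you end up with? The product `CO[C@:6]12[CH:3]=[CH:1][C@H:2](OC1=O)[C:8](C(F)(F)F)=[CH:7]2` is bicyclic, with C6 and C2 as its bridgeheads. Three bridges of two atoms each run between them: C3 and C1, C7 and C8, and the carbonyl carbon with the ring oxygen. Each barrier stands above the separated molecules; every structure stays as optimised in the gas phase; a solvent model changes the energy alone; all barriers rest on electronic energies from B3LYP-D3(BJ)/def2-SVP. For this step a barrier of 12.5 kcal/mol in the gas phase stands beside one of 16.0 kcal/mol in a conductor-like polarizable continuum model of acetonitrile: the change of medium shifts the barrier by +3.5 kcal/mol. Taking the 389 counted steps of the class together, a median shift of +1.3 kcal/mol is found, and a span of +0.4 kcal/mol to +2.2 kcal/mol for eight of ten; this step belongs to those counted and lies above that span. If a further step of this class is in question, the barrier in the conductor-like model of acetonitrile is estimated as the one in the gas phase plus 1.3 kcal/mol, in most cases within 0.9 kcal/mol, the span's greatest distance from the median; that margin is on the change of medium alone; more than half of the median shift is margin here (0.9 kcal/mol of 1.3 kcal/mol): the direction carries to a further step, the size much less so. Carried out on this step, the rule gives 12.5 kcal/mol plus 1.3 kcal/mol, that is 13.8 kcal/mol; the calculation in the conductor-like model of acetonitrile gives 16.0 kcal/mol; the gap, 2.2 kcal/mol, lies outside the margin; without the 1.3 kcal/mol of the rule the gap is 3.5 kcal/mol.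

How often such an estimate holds was counted on some computed cases of the class; for further cases it may hold less often.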